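Notes to self on the four-centre exchange between `N[CH:5]=[O:9]` and `[H]/N=[CH:6]/[NH:8]N`. On seeing the structures, the forecaster thought of a swap of a carbon-nitrogen single bond against a carbonyl double bond through a square arrangement of C5, O9, C6 and N8. It reasoned that no intermediate would interrupt the motion.

What the drawn structures say, for my own bookkeeping. N8 is the hydrazino nitrogen and sits on the imino carbon C6. C5 is the carbonyl carbon and O9 its oxygen. N8-C5 forms, C6-O9 forms, and N8-C6 breaks. C5-O9 drops to a single bond. The whole thing reads `N[CH:5]=[O:9].[H]/N=[CH:6]/[NH:8]N>>[H]/N=[CH:6]/[O:9][CH:5](N)[NH:8]N`, and the product is `[H]/N=C/OC(N)NN`.

Now the forecaster's route to a barrier. The forecaster argued that a square exchange should be costly, since the four atoms would have to come close to one plane and the overlap in the new bonds would be poor. It reasoned that both molecules would give up conjugation on the way, the amidine-like one around C6 and the amide one as C5 becomes tetrahedral. The forecaster judged that the product would recover only a weaker conjugation, so that the step should cost energy overall. The hydrazino nitrogen was thought to be a fair nucleophile, but the forecaster expected this to help too little. From an energy-consuming step with so many bonds to rearrange, the forecaster inferred that the transition state should look like the product, hence late. The forecaster also expected the oxygen's attack on the imine carbon to trail the nitrogen's attack on the carbonyl carbon, so the new carbon-oxygen contact should be the longer of the two new contacts.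

On to the calculation, geometry first. For naming, partner A is `N[CH:5]=[O:9]`, which bears C5 and O9, and partner B is `[H]/N=[CH:6]/[NH:8]N`, which bears C6 and N8. The reacting atoms form a ring of four atoms at the saddle point, which has a single imaginary frequency of 362i cm-1. The optimised saddle point shows an N8-C5 distance of 1.59 Å at the transition state, against an N8-C5 distance of 1.45 Å at the product end of the path. The blind forecast of 1.80 Å for N8-C5 at the transition state came out 0.21 Å too long. The other new contact comes with a C6-O9 distance of 1.66 Å, to be set beside a C6-O9 distance of 1.33 Å at the product end of the path. On that oxygen contact, the blind forecast of 1.95 Å for C6-O9 at the transition state came out 0.29 Å too long. The breaking bond goes from an N8-C6 distance of 1.37 Å at the reactant end of the path to an N8-C6 distance of 1.63 Å at the transition state.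

Energies next. Convention, noted once: barriers are counted from the separated molecules; unless something else is named they are given in electronic energy, in the gas phase, at ωB97M-V/def2-TZVP//B3LYP-D3(BJ)/def2-SVP. Splitting the climb into its parts, the calculation finds 32.2 kcal/mol of electronic energy to distort partner A into its transition-state shape at B3LYP-D3(BJ)/def2-SVP in the gas phase. The other molecule needs 42.9 kcal/mol of electronic energy to distort partner B into its transition-state shape at B3LYP-D3(BJ)/def2-SVP in the gas phase. Against these stands an electronic interaction energy of -23.6 kcal/mol between the two distorted partners at the transition state at B3LYP-D3(BJ)/def2-SVP in the gas phase. At the geometry level itself one gets a barrier in electronic energy above the separated molecules at B3LYP-D3(BJ)/def2-SVP in the gas phase that comes to 51.4 kcal/mol. The number I want to remember is a barrier in electronic energy above the separated molecules at ωB97M-V/def2-TZVP//B3LYP-D3(BJ)/def2-SVP in the gas phase that comes to 50.3 kcal/mol. The blind forecast of 47.0 kcal/mol for the barrier in electronic energy above the separated molecules at ωB97M-V/def2-TZVP//B3LYP-D3(BJ)/def2-SVP in the gas phase came out 3.3 kcal/mol too low.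

How far along are the bonds at the saddle point? A definition before anything else: by bond order is meant the Wiberg bond order in the IAO basis, by charge the IAO charge, at B3LYP-D3(BJ)/def2-SVP. Bond by bond, N8-C5 has covered 75% of the way to its product bond order at the transition state, and C6-O9 has covered 51% of the way to its product bond order. For the breaking bond, N8-C6 has covered 40% of the way to its product bond order. On average the three forming and breaking bonds stand at 55% of their change in bond order. Concerning the position of the saddle point on the path, the blind forecast that the transition state would be late does not hold: the transition state is central.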